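The nitrone `C/[N+:1]([O-:2])=[CH:9]/C1CC1` carries a methyl group and O2 on N1, and a cyclopropyl ring on C9. The alkyne `FC(F)(F)OC[C:4]#[CH:7]` has a bare terminal carbon, C7, and an internal carbon, C4, that bears a methylene. The one change in the pair is the group on that methylene: trifluoromethoxy here, and oxazol-2-yl in the alkyne `c1coc(C[C:4]#[CH:7])n1`. That methylene stands between the changed group and C4, and the nitrone is the same in both members.

The reaction as drawn for the trifluoromethoxy member is `C/[N+:1]([O-:2])=[CH:9]/C1CC1.FC(F)(F)OC[C:4]#[CH:7]>>C[N:1]1[O:2][C:4](COC(F)(F)F)=[CH:7][C@H:9]1C1CC1`. Two bonds form, C9-C7 and O2-C4, and a ring of five atoms closes through N1, O2, C4, C7 and C9. C9-N1 drops to a single bond, and the triple bond C7-C4 drops to a double bond. The product carries the methylene on C4, next to O2, and the cyclopropyl ring on C9, next to N1.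

The forecaster reasoned that the group could reach the triple bond only inductively, through the methylene. The forecaster pictured the nitrone as an electron-rich partner whose filled orbital would meet the empty orbital of the alkyne. It reasoned that any pull of electron density out of the triple bond would help. The forecaster judged the trifluoromethoxy group to be a strong inductive acceptor, and it thought the oxazol-2-yl ring a weaker sink through a methylene. The forecaster expected the trifluoromethoxy member to have the lower barrier, and it guessed a size for the gap.

Unless something else is named, barriers are counted from the separated molecules and given in electronic energy, in the gas phase, at ωB97M-V/def2-TZVP//B3LYP-D3(BJ)/def2-SVP. The blind forecast that the trifluoromethoxy member would have the lower barrier holds: the barrier in electronic energy above the separated molecules at ωB97M-V/def2-TZVP//B3LYP-D3(BJ)/def2-SVP in the gas phase for the oxazol-2-yl member, 11.1 kcal/mol, is higher than that for the trifluoromethoxy member, 9.2 kcal/mol. On the size of the gap, the blind forecast of 1.3 kcal/mol for the gap by which the trifluoromethoxy member would lie below the other, both barriers taken in electronic energy above the separated molecules at ωB97M-V/def2-TZVP//B3LYP-D3(BJ)/def2-SVP in the gas phase, came out 0.6 kcal/mol too small, which counts as a hit. Read from one member to the other, the barrier in electronic energy above the separated molecules at ωB97M-V/def2-TZVP//B3LYP-D3(BJ)/def2-SVP in the gas phase of the oxazol-2-yl member lies 1.9 kcal/mol above that of the trifluoromethoxy member.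

The saddle points of the two members come next. The charges are IAO charges and the bond orders are of Wiberg's kind, in the IAO basis, at B3LYP-D3(BJ)/def2-SVP. The transition state is early in both members. The forming bonds and the atoms at their ends are the place to look, O2-C4 on the side of the methylene and C9-C7 on the side of the cyclopropyl ring. The two members are about the same in the C9-C7 distance, the O2-C4 distance, the charge on C9, the charge on O2 and the charge on C7, all at the transition state. Attention then turns to C4, the atom that carries the methylene. The charge on C4 at the transition state of the trifluoromethoxy member, 0.00 e, is more negative than that at the transition state of the oxazol-2-yl member, 0.03 e.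

The step ends in the two ring products `CN1OC(COC(F)(F)F)=C[C@H]1C1CC1` and `CN1OC(Cc2ncco2)=C[C@@H]1C1CC1`. The reaction energy in electronic energy between the separate, relaxed molecules of the two sides at ωB97M-V/def2-TZVP//B3LYP-D3(BJ)/def2-SVP in the gas phase for the trifluoromethoxy member, -51.7 kcal/mol, is higher than that for the oxazol-2-yl member, -52.8 kcal/mol.

The method used for the geometries supplies a second pair of barriers. The trifluoromethoxy member has a barrier for the trifluoromethoxy member of 4.7 kcal/mol in electronic energy above the separated molecules at B3LYP-D3(BJ)/def2-SVP in the gas phase. The oxazol-2-yl member has a barrier for the oxazol-2-yl member of 5.7 kcal/mol in electronic energy above the separated molecules at B3LYP-D3(BJ)/def2-SVP in the gas phase.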